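In `c1cc(C[C:1](=[O+:6][O-:2])[CH2:7]c2ccncc2)ccn1>>c1cc(C/[C:1]([O:6][OH:2])=[CH:7]/c2ccncc2)ccn1`, the bond to be made is H7-O2 and the bond to be broken is H7-C7. The step drawn here, read from left to right, is a 1,4-shift of a hydrogen from the syn alkyl group of a carbonyl oxide to its end oxygen. The reactant is symmetric as drawn: C1 carries two identical arms, each a methylene group bound to a pyridine ring through the ring carbon para to the ring nitrogen, and the labels single out one of these methylene carbons as C7. C1 is doubly bonded to O6, which carries the formal positive charge, and O6 is singly bonded to O2, the end oxygen, which carries the formal negative charge. C7 bears H7, a second hydrogen and its pyridine ring. The four atoms C7, C1, O6 and O2 form an open chain, and H7 passes from one end of that chain to the other. C7-C1 rises to a double bond, and C1-O6 drops to a single bond. What is new in the product, a neutral hydroperoxide, is the hydroxyl end made of O2 and H7 and the alkene unit between C1 and C7, where C7 now bears one hydrogen and, as drawn, has its pyridine ring on the same side as O6. The geometries come from B3LYP-D3(BJ)/def2-SVP; the barriers, electronic energies in the gas phase, count from the reactant at its lowest located minimum. This step's barrier is 19.4 kcal/mol at M06-2X/def2-TZVP and 19.2 kcal/mol at ωB97M-V/def2-TZVP: it moves by -0.2 kcal/mol. Among the 63 steps of its class computed alike the median move is -1.0 kcal/mol; between -1.2 kcal/mol and -0.7 kcal/mol lie eight of ten: this step lies over the upper end of that span. The ωB97M-V/def2-TZVP barrier of a next step computed alike is estimated from its M06-2X/def2-TZVP barrier by adding the class's median, and 0.3 kcal/mol is the allowance: the sum lay that near in eight of ten or more of the steps counted. Taken as it is, this step's barrier at M06-2X/def2-TZVP misses the one at ωB97M-V/def2-TZVP by 0.2 kcal/mol; the sum with the median, 18.4 kcal/mol, is 0.8 kcal/mol off, outside the allowance; on this step the median added makes the miss larger, not smaller. This step belongs to the 63 steps counted.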